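`c1csc([C:1]#[N+:6][O-:3])c1.CS(=O)(=O)[C:5](C)=[CH2:9]`

What happens to the bonds of these two molecules when they react, and how high is the barrier? The ring of atoms in which the bonds change has five members, C1, N6, O3, C5 and C9, in the reaction `c1csc([C:1]#[N+:6][O-:3])c1.CS(=O)(=O)[C:5](C)=[CH2:9]>>CS(=O)(=O)[C@:5]1(C)[O:3][N:6]=[C:1](c2cccs2)[CH2:9]1`. The step drawn here, read from left to right, is a 1,3-dipolar cycloaddition of a nitrile oxide to an alkene. Partner A is `[O-:3][N+:6]#[C:1]c1cccs1`, which bears C1, O3 and N6, and partner B is `[CH2:9]=[C:5](C)S(C)(=O)=O`, which bears C5 and C9.

Partner A offers a chain of three atoms, C1, N6 and O3, with a formal positive charge on N6 and a formal negative charge on O3. C1 carries the thiophene ring. Partner B offers the double bond between C5 and C9; C5 carries a methyl group and the methylsulfonyl group, and C9 is a methylene end. The ends of the chain attach to the ends of the double bond, so a ring closes. Two bonds form, C1-C9 and O3-C5. As drawn, C9-C5 drops to a single bond and C1-N6 goes from triple to double. N6 stays bonded to both C1 and O3.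

Three questions are open. How long are the new bonds at the transition state? Does an intermediate lie on the path? How far has each new bond come? The optimised transition state has C1-C9 at 2.18 Å and O3-C5 at 2.39 Å at the transition state, and it shows a single imaginary frequency of 383i cm-1. On the second question, the path runs in one stage. For the third, charges are IAO charges and bond orders are Wiberg bond orders in the IAO basis, at B3LYP-D3(BJ)/def2-SVP. The bond order of C1-C9 at the transition state, 0.30, is larger than that of O3-C5, 0.19. C1-C9 stands at 30% of its change in bond order at the transition state, and O3-C5 stands at 20% of its change in bond order. The three bonds already present in the partners show C1-N6 with a bond order of 2.05, C9-C5 with a bond order of 1.63 and O3-N6 with a bond order of 1.40. Where between reactants and product does this point lie? The two forming bonds have made 25% of their change in bond order on average, and the transition state is early.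

Which pairing of frontier orbitals has the narrower spacing? Here the gap from the HOMO of partner A to the LUMO of partner B at B3LYP-D3(BJ)/def2-SVP, 5.3 eV, is smaller than the gap from the HOMO of partner B to the LUMO of partner A at B3LYP-D3(BJ)/def2-SVP, 6.0 eV.

Now the energies. The setting, unless another is named: electronic energy, M06-2X/def2-TZVP//B3LYP-D3(BJ)/def2-SVP, the gas phase, with a barrier measured from the separated molecules. How high is the climb? The calculation puts it at a barrier of 13.3 kcal/mol at M06-2X/def2-TZVP//B3LYP-D3(BJ)/def2-SVP in the gas phase, in electronic energy, above the separated molecules. What does it cost to bend each partner into shape, and what does their contact pay back? The 17.4 kcal/mol of electronic energy to distort partner A, the 5.8 kcal/mol of electronic energy to distort partner B and the electronic interaction energy of -17.9 kcal/mol between them add up to the barrier of 5.3 kcal/mol in electronic energy above the separated molecules at B3LYP-D3(BJ)/def2-SVP in the gas phase.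

Where does the step end? The closed ring of the product `C[C@:5]1(S(C)(=O)=O)[CH2:9][C:1](c2cccs2)=[N:6][O:3]1` has C1-C9 measuring 1.51 Å at the product end of the path and O3-C5 measuring 1.43 Å. The step ends at a reaction energy of -49.3 kcal/mol at M06-2X/def2-TZVP//B3LYP-D3(BJ)/def2-SVP in the gas phase, in electronic energy, between the separate, relaxed molecules of the two sides.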